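Start with the groups around the reacting atoms in `C=C[C:5]([CH:4]=[CH2:7])=[O:9].C[C:2]1=[CH:6]C1>>C=C[C:5]1=[CH:4][CH2:7][C@@H:6]2C[C@:2]2(C)[O:9]1`. On the left stands a ketone with two vinyl groups on the carbonyl carbon C5, and O9 is its oxygen. C4 is the inner carbon of one vinyl group, bearing one hydrogen, and C7 is the methylene end of that same group. The two vinyl groups are identical as drawn, and the labels simply mark the one that reacts. The other one carries no label and is still on C5 in the product. The second partner is a cyclopropene. C2 and C6 share its double bond, C2 carries a methyl group, C6 carries a hydrogen, and both are tied to the ring's methylene carbon.

Now read across the arrow. O9, C5, C4 and C7 make a chain of four atoms with two double bonds, and its ends are O9 and C7. In the product O9 is bonded to C2, the carbon with the methyl group, and C7 is bonded to C6, the carbon with the hydrogen. So two bonds form, C7-C6 and O9-C2, and a six-membered ring closes through O9, C5, C4, C7, C6 and C2. Inside that ring C4-C5 rises to a double bond, while C7-C4 and C5-O9 each drop to a single bond. C6-C2 drops to a single bond too, and the three-membered ring is still there, fused to the new ring along C6-C2. The step moves no hydrogen. The transition state of this step is exo, and at the saddle point the reacting atoms form a ring of six atoms.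

No structure was relaxed in a solvent: each number there rests on single points at the gas-phase geometries and is set against the gas phase; energies are electronic, at B3LYP-D3(BJ)/def2-SVP, the barrier counted from the complex of the two partners; 0.5 kcal/mol or less counts as about the same. The calculation finds a barrier of 14.3 kcal/mol in the gas phase. In acetonitrile the conductor-like model raises the barrier by 0.5 kcal/mol and SMD raises it by 0.7 kcal/mol: the first counts as about the same as in the gas phase. In toluene the conductor-like model raises the barrier by 0.3 kcal/mol and SMD raises it by 0.5 kcal/mol: both count as about the same as in the gas phase. Acetonitrile and toluene leave the barrier about where the other does, 0.2 kcal/mol apart, both in the conductor-like model. Charges are IAO charges. The labelled atoms are O9 and C5 of the carbonyl group, C4 and C7 of the reacting vinyl group, and C2 and C6 of the cyclopropene double bond; at them C7-C6 and O9-C2 form, C4-C5 rises to a double bond, and C7-C4, C5-O9 and C6-C2 each drop to a single bond. Signs aside, the labelled atoms bear about as much charge at the transition state as at the reactant end of the path. Take 100 steps computed alike whose labelled atoms bear about as much charge, signs aside, at the transition state: acetonitrile in the conductor-like model lowers the barrier in 51 of them, leaves it about the same in 33 and raises it in 16; this step is among the 33 with about the same barrier; in SMD acetonitrile raises this step's barrier.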